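I start with what is drawn. One partner is `N#CC[N:5]=[N+:4]=[N-:2]`, an azide. N5 carries a methylene group, and that methylene carries a cyano group. N4 sits in the middle with the formal positive charge. N2 is the terminal nitrogen with the formal negative charge. The other partner is `COC(=O)[CH:3]=[CH2:7]`. C3 bears the methyl ester group. C7 is a plain methylene end with nothing but hydrogens on it.

Now the product, `COC(=O)[C@@H:3]1[N:5](CC#N)[N:4]=[N:2][CH2:7]1`. I trace its ring: C3, N5, N4, N2, C7, and back to C3. That is a ring of five atoms. N5 still holds its cyanomethyl arm, and C3 still holds the ester, so the two substituted atoms end up as neighbours.

I list the bonds. N5-C3 forms. N2-C7 forms. C3-C7 drops to a single bond. N5-N4 drops to a single bond. Nothing is marked as breaking. The formal charges on N4 and N2 are gone in the product as drawn. The reacting atoms close a ring of five atoms at the saddle point, and there the ester carbonyl group is s-trans to the reacting C3-C7 double bond.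

What is open? Where on the path does the transition state lie? How long are the two forming bonds there? How high is the top? Do the bonds change in one go or in separate episodes?

I need conventions before any number. For energies, what follows is electronic energy at B3LYP-D3(BJ)/def2-SVP in the gas phase wherever nothing else is named, with each barrier counted from the complex of the two partners. For bonding, by bond order is meant the Wiberg bond order in the IAO basis, by charge the IAO charge.

I take the question of shape at once, and the calculation says that along the path the bonds change in one stage.

Now I walk the path from the reactant end. I go straight to the top and look at the two gaps, nitrogen to carbon, at either end of the azide. There, 45% into the stretch of the path in which the bonds change, the electronic energy at B3LYP-D3(BJ)/def2-SVP in the gas phase stands at 16.4 kcal/mol above the complex of the two partners; N5-C3 is 2.17 Å long (bond order 0.30), N2-C7 is 2.07 Å long (0.41). On the location, the transition state comes at 45% of the stretch of the path in which the bonds change. In terms of bonding, judged by how far the bond changes have come, the transition state is early.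

How much does the top cost? The path's own value is a 16.4 kcal/mol barrier in electronic energy above the complex of the two partners at B3LYP-D3(BJ)/def2-SVP in the gas phase. A single-point energy on the same geometry gives a 20.7 kcal/mol barrier in electronic energy above the complex of the two partners at ωB97M-V/def2-TZVP//B3LYP-D3(BJ)/def2-SVP in the gas phase.

I move on past the top. How far along must I go until each new bond reaches its midpoint? For one of them, N2-C7 is half changed at 52% of the stretch of the path in which the bonds change. For the other, N5-C3 is half changed at 60% of that stretch.

One more stop, on the product side of both midpoints. I look again at the same two distances and their bond orders, and at where the energy stands relative to the complex. At that stop, 74% into the stretch of the path in which the bonds change, the electronic energy at B3LYP-D3(BJ)/def2-SVP in the gas phase stands at 6.2 kcal/mol above the complex of the two partners; N5-C3 is 1.90 Å long (bond order 0.64), N2-C7 is 1.74 Å long (0.79).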